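`[CH:9]#[N+:4][O-:3].O=C1CCC[CH:2]=[C:8]1Cl>>O=C1CCC[C@@H:2]2[CH:9]=[N:4][O:3][C@:8]12Cl`

`[CH:9]#[N+:4][O-:3].COC(=O)[C:8]1=[CH:2]CCCC1=O>>COC(=O)[C@@:8]12C(=O)CCC[C@@H:2]1[CH:9]=[N:4][O:3]2`

One class holds both reactions shown: taken from left to right as drawn, either one is a 1,3-dipolar cycloaddition of a nitrile oxide to an alkene.

Both the chloro member and the methoxycarbonyl member have on the left-hand side the same nitrile oxide, with the chain C9, N4, O3, beside a six-membered ring ketone whose ring carries the double bond C2-C8, with C8 bonded to the ketone carbon. On the right-hand side of each stands one molecule, in which a new five-membered ring of C2, C9, N4, O3 and C8 shares the bond C2-C8 with the six-membered ring. Two bonds form in both reactions: C9-C2 and O3-C8. C2-C8 drops to a single bond. C9-N4, a triple bond on the left-hand side, is a double bond on the right-hand side, and the formal charges on N4 and O3 are gone. No bond between two atoms breaks outright. The one group that is changed sits on C8, an atom whose bonds change: in the chloro member it is a chlorine atom, in the methoxycarbonyl member a methoxycarbonyl group attached through its carbonyl carbon. On the right-hand side the group is again on C8, which now also holds O3 and is a ring-fusion atom.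

What is compared throughout is the reaction energy at B3LYP-D3(BJ)/def2-SVP in the gas phase; a reaction energy is, for both members, the difference between the separate, relaxed molecules of the two sides, left-hand side subtracted from right-hand side; the same structures, optimised at B3LYP-D3(BJ)/def2-SVP, are used for both kinds of energy, and the harmonic frequencies come from that level; lower means more negative or less positive, and a lower member is named only where the two differ by more than 1.0 kcal/mol; a molecule's zero-point-corrected energy takes in, beside the electronic energy, the energy that its harmonic vibrations keep at absolute zero.

The reaction energies in electronic energy are -37.4 kcal/mol (the chloro member) and -36.3 kcal/mol (the methoxycarbonyl member); the two differ by 1.1 kcal/mol, with the chloro member the lower.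

For the reaction energy in the zero-point-corrected energy the calculation returns -32.9 kcal/mol for the chloro member and -31.8 kcal/mol for the methoxycarbonyl member: the chloro member is lower in reaction energy by 1.1 kcal/mol.

Run the methoxycarbonyl member's reaction forwards and the chloro member's backwards, on paper: the energy of that exchange is the methoxycarbonyl member's reaction energy less the chloro member's.

The shifts from electronic energy to the zero-point-corrected energy are +4.5 kcal/mol (the chloro member) and +4.5 kcal/mol (the methoxycarbonyl member); the difference is +1.1 kcal/mol both times: unchanged to the tenth.

The count for this class covers 865 pairs built from 961 reactions: a reaction energy shifts by 3.8 kcal/mol in the median, a difference by 0.3 kcal/mol (sizes only); eight in ten differences change by 0.6 kcal/mol at most; 624 pairs can be ranked in electronic energy, and in the zero-point-corrected energy the ranking is unchanged in 595, reversed in none and lost, as too close, in 29; that count includes this pair.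

If the pair is a new one of this class, the difference in the zero-point-corrected energy can be put equal to the one in electronic energy, a rule that is off by 0.6 kcal/mol or less eight times out of ten; the lower member stays the lower in 595 of 624 pairs that can be ranked; one reaction energy alone shifts by 3.8 kcal/mol in the median, at least double the 0.3 kcal/mol of a difference; the counts compare one setting with the other and give no verdict on the harmonic treatment.

In this pair the difference is the same to the tenth at both settings, within the rule's 0.6 kcal/mol; the chloro member stays the lower member, in electronic energy and in the zero-point-corrected energy.

How often such an estimate holds was counted on some computed cases of the class; for further cases it may hold less often.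

With the geometries unchanged, a better level, ωB97M-V/def2-TZVP, gives electronic reaction energies of -45.0 kcal/mol for the chloro member and -44.0 kcal/mol for the methoxycarbonyl member.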